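Which bonds have to be made and broken in `O=[N+]([O-])c1ccc(-c2ccc[c:4](-[c:8]3[n:2][o:5][c:1](=O)[o:6]3)c2)cc1>>O=[C:1]=[O:5].O=[N+]([O-])c1ccc(-c2ccc[c:4]([N:2]=[C:8]=[O:6])c2)cc1`? Read the labels across the arrow with me. One bond forms: C4-N2, a new link between a benzene ring carbon and a nitrogen. Three bonds break: C4-C8, N2-O5 and C1-O6. Two further bonds are neither made nor broken: C8-O6 rises to a double bond, and O5-C1 rises to a double bond. The step drawn here, read from left to right, is a loss of carbon dioxide from a dioxazolone to an isocyanate (the Lossen type).

Now look at the left side, where you have a single molecule. What is its heterocycle? It is a five-membered ring with three heteroatoms, closed by C8, N2, O5, C1 and O6. Walk around it and you meet each atom in turn. C1 stands between O5 and O6, and it carries a carbonyl oxygen outside the ring. N2 has just two neighbours, C8 and O5, and bears no substituent. C8 stands between N2 and O6, and its one substituent is the aryl group, attached through C4.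

What sits at C4? C4 is a carbon of a benzene ring, and the two ring carbons next to it each carry a hydrogen. Meta to C4, that ring bears a second benzene ring, and this outer ring has a nitro group para to the link between the two rings. You will find this biaryl part, nitro group included, drawn the same on both sides of the arrow.

Now the right side, where you have two molecules. The smaller one is carbon dioxide, `O=[C:1]=[O:5]`, made of C1, O5 and the carbonyl oxygen that C1 carried in the ring. The other is the isocyanate, `[O:6]=[C:8]=[N:2][c:4]1cccc(-c2ccc([N+](=O)[O-])cc2)c1`, where C4 holds N2, and C8 stands between N2 and O6. So the aryl group has gone from C8 to N2, and the ring has opened at N2-O5 and at C1-O6, leaving two separate fragments.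

How high is the path between these two ends, and how far have the bonds come at its saddle point?

Energies are electronic, at B3LYP-D3(BJ)/def2-SVP in the gas phase, counted from the minimum at the reactant end of the path; how far a bond has come means the share made of its change in Wiberg bond order between the path's two ends. 42.3 kcal/mol is the barrier, -46.4 kcal/mol the reaction energy. At the saddle point C4-N2 measures 2.15 Å (bond order 0.16), C4-C8 measures 1.53 Å (bond order 0.85), N2-O5 measures 1.93 Å (bond order 0.35) and C1-O6 measures 2.16 Å (bond order 0.18). At the saddle point the four forming and breaking bonds have come 45% of their way on the mean; its class, 65 steps computed alike, has a median of 45%, with eight of ten from 44% to 46%: this step lies at that median. Of these steps the half with a reaction energy of -46.0 kcal/mol or under has its saddle points at a median of 45%, the other half at 46%: within a point of each other: in this class the two halves do not part; this step is of the more downhill half. Its class beside two others computed alike, in the order of their median reaction energies; each gives that median and the median of how far the bonds have come at the saddle points: this step's class, 65 steps: -46.0 kcal/mol, 45%; a 1,3-dipolar cycloaddition of a sulfine (a thiocarbonyl oxide) to an alkene, 299 steps: -30.6 kcal/mol, 37%; a 1,5-shift of an acyl group between the two oxygens of an enol ester of a 1,3-dicarbonyl compound, 73 steps: +0.3 kcal/mol, 50%. On a next step of this step's class allow for one point to either side of the class's median: eight of ten or more of its steps lie within that. At the more reliable ωB97M-V/def2-TZVP the median reaction energy for the 1,3-dipolar cycloaddition of a sulfine to an alkene would be about -27 kcal/mol in place of -30.6 kcal/mol.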